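In `Fc1cccc([C:6]2=[C:7](C(F)(F)F)[C@@H:2]3CC[C@H:4]2[C:1]3=[O:5])c1>>[O+:5]#[C-:1].Fc1cccc([C:6]2=[CH:4]CC[CH:2]=[C:7]2C(F)(F)F)c1`, the bonds that have to be broken are C4-C1 and C2-C1. The step drawn here, read from left to right, is a cheletropic loss of carbon monoxide from a cyclic ketone to a diene.

The reactant is a bridged bicyclic ketone. Its six-membered carbocycle runs through C2, two methylene carbons, C4, C6 and C7, and the carbonyl carbon C1 spans that ring as a one-atom bridge between C2 and C4. C2 and C4 are the bridgehead carbons. Each bears one hydrogen and is bonded to C1 and to one methylene carbon; C2 is also bonded to C7, and C4 to C6. C6-C7 is the double bond of the ring, and it is tetrasubstituted: C6 carries a meta-fluorophenyl group, and C7 carries a trifluoromethyl group. C1 is bonded to O5 by a double bond, and its two remaining bonds go to the bridgeheads. The two methylene carbons are joined to each other and stand outside the list of changing bonds.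

With C4-C1 and C2-C1 broken, C1 and O5 form carbon monoxide, drawn with a triple bond between them, a formal negative charge on C1 and a formal positive charge on O5. The six-membered ring remains as the ring of the diene. In that ring, C4-C6 rises to a double bond, C7-C2 rises to a double bond, and C6-C7 drops to a single bond. The two new double bonds are conjugated through C6-C7, with one hydrogen on each of the end carbons C4 and C2, the meta-fluorophenyl group on C6 and the trifluoromethyl group on C7.

B3LYP-D3(BJ)/def2-SVP, gas phase, for energies, geometries and harmonic frequencies alike; in this class one molecule passes through the saddle point, and both barriers count from the reactant at its lowest located minimum. Added here is the change in zero-point energy, the energy that a molecule's vibrations keep even at absolute zero. The barrier goes from 35.4 kcal/mol in electronic energy to 32.8 kcal/mol with zero-point energy: by -2.6 kcal/mol. 383 reactions counted for the class: a median correction of -2.5 kcal/mol, four in five between -2.8 kcal/mol and -2.3 kcal/mol. Among these reactions a correction of -2.5 kcal/mol brought the electronic barrier to the one with zero-point energy, within a margin of 0.3 kcal/mol, in at least four cases in five. What the median correction gives here, 32.9 kcal/mol, misses the computed 32.8 kcal/mol by 0.1 kcal/mol: inside the margin.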